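A: Take the step as drawn: `CC(=O)O[C@H]1C[C@@H:9]2[CH:2]=[CH:4][C@H:5]1[C:8](=O)[O:3]2>>O=[C:8]=[O:3].CC(=O)O[C@H]1C[CH:9]=[CH:2][CH:4]=[CH:5]1`. C5 carries the carbonyl carbon C8 and stands next to the ring carbon that bears the acetoxy group. C9 carries the ring oxygen O3 and stands next to a methylene. C8 and O3 form the lactone bridge.

B: And which bonds change?

A: C5-C8 breaks and C9-O3 breaks. O3-C8 rises to a double bond, C5-C4 and C2-C9 each rise to a double bond, and C4-C2 drops to a single bond. The step drawn here, read from left to right, is a retro-Diels-Alder loss of carbon dioxide from the bicyclic adduct of a 2-pyrone and an alkene.

B: How high would a barrier for this be, from the structures alone?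

A: The forecaster reasoned that the expelled carbon dioxide would be an exceptionally stable fragment. It expected a barrier eased by that stability.

B: And the energy balance?

A: The forecaster expected a net release of electronic energy. It reasoned that relief of the bicyclic skeleton and the stability of carbon dioxide should supply it. It argued that conjugation in the new diene would add some gain. It judged that the strong lactone bonds given up would keep the net gain moderate.

B: So what comes out for the barrier?

A: Unless the sentence names something else, read every energy as electronic energy at ωB97M-V/def2-TZVP on geometries from B3LYP-D3(BJ)/def2-SVP in the gas phase and every barrier as measured from the reactant at its lowest located minimum. The calculation gives a barrier of 38.4 kcal/mol in electronic energy above the reactant at its lowest located minimum at ωB97M-V/def2-TZVP//B3LYP-D3(BJ)/def2-SVP in the gas phase. The blind forecast of 33.0 kcal/mol for the barrier in electronic energy above the reactant at its lowest located minimum at ωB97M-V/def2-TZVP//B3LYP-D3(BJ)/def2-SVP in the gas phase came out 5.4 kcal/mol too low.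

B: And from the path's own starting point?

A: There the path shows a barrier of 38.4 kcal/mol in electronic energy above the minimum at the reactant end of the path at ωB97M-V/def2-TZVP//B3LYP-D3(BJ)/def2-SVP in the gas phase.

B: What do other levels give on the same structures?

A: Keeping the structures of the saddle point and of the minima on both sides as B3LYP-D3(BJ)/def2-SVP gave them, the barrier in electronic energy above the reactant at its lowest located minimum in the gas phase is 31.2 kcal/mol at B3LYP-D3(BJ)/def2-SVP, 30.7 kcal/mol at B3LYP-D3(BJ)/6-31G(d), 40.3 kcal/mol at M06-2X/6-31G(d), 35.9 kcal/mol at ωB97X-D/6-311+G(d,p) and 38.4 kcal/mol at ωB97M-V/def2-TZVP. Level by level, going from B3LYP-D3(BJ)/def2-SVP to B3LYP-D3(BJ)/6-31G(d)//B3LYP-D3(BJ)/def2-SVP, in electronic energy in the gas phase, moves the barrier, counted from the reactant at its lowest located minimum, by 0.5 kcal/mol: the two values count as about the same. Next, going from B3LYP-D3(BJ)/def2-SVP to ωB97X-D/6-311+G(d,p)//B3LYP-D3(BJ)/def2-SVP, in electronic energy in the gas phase, raises the barrier, counted from the reactant at its lowest located minimum, by 4.7 kcal/mol. The remaining comparison is this one: going from B3LYP-D3(BJ)/def2-SVP to M06-2X/6-31G(d)//B3LYP-D3(BJ)/def2-SVP, in electronic energy in the gas phase, raises the barrier, counted from the reactant at its lowest located minimum, by 9.1 kcal/mol.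

B: And with a continuum around the molecule?

A: For acetonitrile, the barrier, counted from the reactant at its lowest located minimum, falls by 2.0 kcal/mol on the way from the gas phase into a conductor-like polarizable continuum model of acetonitrile, at B3LYP-D3(BJ)/def2-SVP, in electronic energy. With the second model, the barrier, counted from the reactant at its lowest located minimum, falls by 1.7 kcal/mol on the way from the gas phase into the SMD (solvation model based on density) continuum model of acetonitrile, at B3LYP-D3(BJ)/def2-SVP, in electronic energy. For toluene, the barrier, counted from the reactant at its lowest located minimum, moves by 0.9 kcal/mol on the way from the gas phase into a conductor-like polarizable continuum model of toluene, at B3LYP-D3(BJ)/def2-SVP, in electronic energy: the two values count as about the same. The second model there adds this: the barrier, counted from the reactant at its lowest located minimum, moves by 0.6 kcal/mol on the way from the gas phase into the SMD (solvation model based on density) continuum model of toluene, at B3LYP-D3(BJ)/def2-SVP, in electronic energy: the two values count as about the same.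

B: Where does the step lead?

A: The path has a reaction energy of -6.5 kcal/mol in electronic energy between the minima at the two ends of the path at ωB97M-V/def2-TZVP//B3LYP-D3(BJ)/def2-SVP in the gas phase. Its two ends also show a reaction energy of -10.6 kcal/mol in electronic energy between the minima at the two ends of the path at B3LYP-D3(BJ)/def2-SVP in the gas phase. The step has a reaction energy of -1.6 kcal/mol in electronic energy between the separate, relaxed molecules of the two sides at ωB97M-V/def2-TZVP//B3LYP-D3(BJ)/def2-SVP in the gas phase. The blind forecast of -12.0 kcal/mol for the reaction energy in electronic energy between the separate, relaxed molecules of the two sides at ωB97M-V/def2-TZVP//B3LYP-D3(BJ)/def2-SVP in the gas phase came out 10.4 kcal/mol too low.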